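Which bonds have to be made and broken to take `C/[N:4]=[CH:2]/[N-:6][N+:1]#[C:3]c1ccccc1F` to `C[n:4]1[cH:2][n:6][n:1][c:3]1-c1ccccc1F`, and how high is the barrier of that step?

As drawn, from left to right, this step is a ring closure of an N-imidoyl nitrile imine to a 4H-1,2,4-triazole.

One bond has to be made, C3-N4, and none has to be broken. Read the reactant as an open chain that runs N4, C2, N6, N1, C3. At one end, N4 carries a methyl group and is double-bonded to C2, which bears a hydrogen and is joined to N6. In the middle, N6 carries the formal negative charge and N1 the formal positive charge, and N1 is triple-bonded to C3. At the other end, C3 carries an ortho-fluorophenyl group. The new bond joins the two ends of this chain, N4 and C3.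

The product has a new five-membered ring made of those five atoms, and it carries no formal charges. Drawn with localised bonds, C2-N4 drops to a single bond, N6-C2 rises to a double bond, and C3-N1 drops from a triple to a double bond. N4 now bears the methyl group, C2 and C3, while C3 bears the ortho-fluorophenyl group, N1 and N4.

In the steps of this class one molecule passes through the saddle point; either barrier is a height above the reactant at its lowest located minimum; energies, harmonic frequencies and geometries are from B3LYP-D3(BJ)/def2-SVP, the gas ideal, 1 atm, 298.15 K. Three terms lead from the electronic barrier to the free energy of activation: zero-point energy, thermal enthalpy, and minus the temperature times the entropy, each as a change. This step's barrier: 6.4 kcal/mol in electronic energy, 7.0 kcal/mol in free energy; the correction is +0.6 kcal/mol. The entropy term alone comes to +1.6 kcal/mol: a single molecule keeps its translation and nearly all its rotation on the way to the saddle point. Among 65 steps of this class the correction runs from 0.0 kcal/mol to +1.2 kcal/mol in four cases of five, with +0.6 kcal/mol as its median; the step told here lies inside that range. On a further step of the class add 0.6 kcal/mol to the electronic barrier and keep a margin of 0.6 kcal/mol: that held in at least four of five counted steps. Checked on this step itself: 7.0 kcal/mol from the rule, 7.0 kcal/mol from the calculation, a distance of 0.0 kcal/mol, inside the margin.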